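What does the barrier of the step `CC[CH:4]=[N+:6]=[N-:3].CN(C)[C:1]#[C:5]C>>CC[C@H:4]1[N:6]=[N:3][C:5](C)=[C:1]1N(C)C` amount to, given that one saddle point can be quoted as several different numbers?

Two bonds have to be made, C4-C1 and N3-C5, and none breaks: C4-N6 drops to a single bond and C1-C5 goes from triple to double. C4 carries the ethyl group, C1 the dimethylamino group and C5 the methyl group. The product holds a five-membered ring of C4, N6, N3, C5 and C1. As drawn, from left to right, this step is a 1,3-dipolar cycloaddition of a diazo compound to an alkyne. How high does the saddle point stand above the complex of the two partners, and how far does that figure move with the kind of energy, the level and the solvent?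

The level is ωB97M-V/def2-TZVP//B3LYP-D3(BJ)/def2-SVP in the gas phase, the energies are given in electronic energy and a barrier is counted from the complex of the two partners, unless something else is named. For the height itself, the step has to cross a 24.1 kcal/mol barrier at ωB97M-V/def2-TZVP//B3LYP-D3(BJ)/def2-SVP in the gas phase, in electronic energy, above the complex of the two partners.

Zero-point energy is the vibrational energy that a molecule keeps even at absolute zero. Including it, the step shows a 24.4 kcal/mol barrier at ωB97M-V/def2-TZVP//B3LYP-D3(BJ)/def2-SVP in the gas phase, in electronic energy with zero-point energy, above the complex of the two partners. Going from electronic energy to electronic energy with zero-point energy at B3LYP-D3(BJ)/def2-SVP in the gas phase moves the barrier, counted from the complex of the two partners, by 0.3 kcal/mol: the two values count as about the same. Enthalpy brings a 23.2 kcal/mol barrier at ωB97M-V/def2-TZVP//B3LYP-D3(BJ)/def2-SVP in the gas phase, in enthalpy, above the complex of the two partners. Going from electronic energy to enthalpy at B3LYP-D3(BJ)/def2-SVP in the gas phase moves the barrier, counted from the complex of the two partners, by 0.9 kcal/mol: the two values count as about the same. Free energy brings a 28.1 kcal/mol barrier at ωB97M-V/def2-TZVP//B3LYP-D3(BJ)/def2-SVP in the gas phase, in free energy (harmonic, 1 atm), above the complex of the two partners. Going from electronic energy to free energy (harmonic, 1 atm) at B3LYP-D3(BJ)/def2-SVP in the gas phase raises the barrier, counted from the complex of the two partners, by 4.0 kcal/mol. The treatment of low modes gives a 26.2 kcal/mol barrier at ωB97M-V/def2-TZVP//B3LYP-D3(BJ)/def2-SVP in the gas phase, in free energy (low modes after Grimme, 1 atm), above the complex of the two partners. Going from electronic energy to free energy (low modes after Grimme, 1 atm) at B3LYP-D3(BJ)/def2-SVP in the gas phase raises the barrier, counted from the complex of the two partners, by 2.1 kcal/mol. Changing the standard state gives a 28.1 kcal/mol barrier at ωB97M-V/def2-TZVP//B3LYP-D3(BJ)/def2-SVP in the gas phase, in free energy (harmonic, 1 M), above the complex of the two partners and a 26.2 kcal/mol barrier at ωB97M-V/def2-TZVP//B3LYP-D3(BJ)/def2-SVP in the gas phase, in free energy (low modes after Grimme, 1 M), above the complex of the two partners.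

Now the geometries stay fixed and only the level of the energy varies. Keeping the structures of the saddle point and of the minima on both sides as B3LYP-D3(BJ)/def2-SVP gave them, the barrier in electronic energy above the complex of the two partners in the gas phase is 22.1 kcal/mol at B3LYP-D3(BJ)/def2-SVP, 24.0 kcal/mol at B3LYP/6-31G(d), 21.2 kcal/mol at B3LYP-D3(BJ)/6-31G(d), 24.5 kcal/mol at M06-2X/6-311+G(d,p) and 24.1 kcal/mol at ωB97M-V/def2-TZVP. Three of these levels can be held against the level of the geometries. First, set against B3LYP-D3(BJ)/def2-SVP, B3LYP/6-31G(d)//B3LYP-D3(BJ)/def2-SVP raises the barrier, counted from the complex of the two partners, by 1.9 kcal/mol; both barriers are in electronic energy in the gas phase. Next, set against B3LYP-D3(BJ)/def2-SVP, B3LYP-D3(BJ)/6-31G(d)//B3LYP-D3(BJ)/def2-SVP moves the barrier, counted from the complex of the two partners, by 0.9 kcal/mol: the two values count as about the same; both barriers are in electronic energy in the gas phase. Finally, set against B3LYP-D3(BJ)/def2-SVP, M06-2X/6-311+G(d,p)//B3LYP-D3(BJ)/def2-SVP raises the barrier, counted from the complex of the two partners, by 2.4 kcal/mol; both barriers are in electronic energy in the gas phase.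

Four solvent models close the comparison. Going from the gas phase to a conductor-like polarizable continuum model of acetonitrile at B3LYP-D3(BJ)/def2-SVP, in electronic energy, moves the barrier, counted from the complex of the two partners, by 0.3 kcal/mol: the two values count as about the same. Going from the gas phase to the SMD (solvation model based on density) continuum model of acetonitrile at B3LYP-D3(BJ)/def2-SVP, in electronic energy, moves the barrier, counted from the complex of the two partners, by 0.4 kcal/mol: the two values count as about the same. Going from the gas phase to a conductor-like polarizable continuum model of toluene at B3LYP-D3(BJ)/def2-SVP, in electronic energy, moves the barrier, counted from the complex of the two partners, by 0.2 kcal/mol: the two values count as about the same. Going from the gas phase to the SMD (solvation model based on density) continuum model of toluene at B3LYP-D3(BJ)/def2-SVP, in electronic energy, moves the barrier, counted from the complex of the two partners, by 0.5 kcal/mol: the two values count as about the same.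

Where does the step lead? The step has a reaction energy of -58.4 kcal/mol at ωB97M-V/def2-TZVP//B3LYP-D3(BJ)/def2-SVP in the gas phase, in electronic energy, between the minima at the two ends of the path. It also shows a reaction energy of -54.2 kcal/mol at B3LYP-D3(BJ)/def2-SVP in the gas phase, in electronic energy, between the minima at the two ends of the path.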